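`[CH3:9][OH:3].COC(=O)c1ccc([C:7](C)=[O:8])cc1>>[CH2:9]=[O:3].COC(=O)c1ccc([C@H:7](C)[OH:8])cc1`

`[CH3:9][OH:3].C[C:7](c1c(F)c(F)c(F)c(F)c1F)=[O:8]>>[CH2:9]=[O:3].C[C@H:7](c1c(F)c(F)c(F)c(F)c1F)[OH:8]`

The two reactions drawn here belong to one class: read from left to right, each is an uncatalysed transfer of two hydrogens from an alcohol to a carbonyl group.

The single change between the two structures is the aryl group on C7: the 4-(methoxycarbonyl)phenyl member carries a benzene ring with a methyl ester at the ring position opposite the bond to C7, whereas the pentafluorophenyl member carries a benzene ring with fluorine on each of its five other ring carbons. The hydrogen source is methanol in both members, with C9 as its carbon and O3 as its oxygen; H9 sits on C9 and H3 sits on O3. The hydrogen acceptor in each member is an aryl methyl ketone, in which C7 bears the methyl group and the aryl group and is double-bonded to O8.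

The bond changes are the same in both members. H9-C7 forms and H3-O8 forms. H9-C9 breaks and O3-H3 breaks. C9-O3 rises to a double bond, and C7-O8 drops to a single bond. The varied group is therefore attached directly to a reacting atom: C7 gains a bond to the former H9, and the ring carbon joined to C7 belongs to the group that differs. O8 lies one atom beyond C7 on the other side. The products are formaldehyde, which holds C9 and O3, and, in each member, a secondary alcohol in which C7 bears the former H9, the methyl group, the aryl group and O8, with the former H3 on O8.

For either member a barrier is the height above the separated molecules; gaps of 1.0 kcal/mol or less are left uncalled; no structure is optimised anew in the solvent model: the geometries are the gas-phase ones; electronic energy and the level B3LYP-D3(BJ)/def2-SVP apply to every barrier here.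

In the gas phase the barrier is 25.0 kcal/mol for the 4-(methoxycarbonyl)phenyl member and 23.5 kcal/mol for the pentafluorophenyl member; the gap is 1.5 kcal/mol, and the lower barrier is the pentafluorophenyl member's.

The 4-(methoxycarbonyl)phenyl member comes to a barrier of 26.3 kcal/mol in a conductor-like polarizable continuum model of toluene, the pentafluorophenyl member to one of 24.9 kcal/mol, a gap of 1.4 kcal/mol with the pentafluorophenyl member as the lower.

The barriers move by +1.3 kcal/mol for the 4-(methoxycarbonyl)phenyl member and by +1.4 kcal/mol for the pentafluorophenyl member between the gas phase and the conductor-like model of toluene: the gap (the pentafluorophenyl member's barrier less the 4-(methoxycarbonyl)phenyl member's) goes from -1.5 kcal/mol to -1.4 kcal/mol and so moves by 0.1 kcal/mol.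

For the 251 pairs counted in this class, which 227 reactions make up, the same change of medium moves a barrier by 1.4 kcal/mol in the median and a pair's gap by 0.2 kcal/mol, sizes without sign; eight of ten gaps move by 0.5 kcal/mol or less; counted over the 135 pairs whose gap is called in the gas phase: the same order in the conductor-like model of toluene in 120, the other order in none, too close to call in 15; this pair is among those counted.

With a further pair of the class in view, the gap in the conductor-like model of toluene is estimated as the gap in the gas phase, plus or minus 0.5 kcal/mol in eight cases of ten; a single barrier is another matter: its median move, 1.4 kcal/mol, is at least twice the gap's, 0.2 kcal/mol; these numbers leave aside how near the continuum model comes to the truth.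

This pair's gap moves by 0.1 kcal/mol, within the allowance of 0.5 kcal/mol; the order of the two holds, with the pentafluorophenyl member the lower in the gas phase as in the conductor-like model of toluene.

How often such an estimate holds was counted on some computed cases of the class; for further cases it may hold less often.

With the geometries unchanged, a better level, ωB97M-V/def2-TZVP, gives gas-phase barriers of 33.6 kcal/mol for the 4-(methoxycarbonyl)phenyl member and 32.2 kcal/mol for the pentafluorophenyl member.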